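The bonds to be made and broken can be read off `O=[C:3]1[CH2:6][C:9](Cl)=[CH:5][C@H:7](c2ccccc2)[O:8]1>>O=[C:3]=[O:8].Cl[C:9](=[CH2:6])/[CH:5]=[CH:7]/c1ccccc1`. Two single bonds have to break: C6-C3 and C7-O8. C6-C9, C5-C7 and O8-C3 each rise to a double bond. The sixth change is C9-C5, which drops to a single bond. Each of these double bonds lies on a link already present in the reactant, so no new connection between atoms is made.

What is the ring that has to come apart? The reactant `O=[C:3]1[CH2:6][C:9](Cl)=[CH:5][C@H:7](c2ccccc2)[O:8]1` is a six-membered ring, and going round it gives C3, C6, C9, C5, C7, O8 and back to C3. C3 is the carbonyl carbon of the ester group, and O8 is the ring oxygen of that group. C6 is a methylene carbon between C3 and C9. C9 bears the chlorine and is double-bonded to C5. C7 bears a hydrogen and the phenyl group, is the stereocentre of the ring, and is bonded to O8.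

What leaves the ring? Breaking C6-C3 and C7-O8 cuts the ring at two places, and the fragment between the cuts holds C3, O8 and the carbonyl oxygen. It leaves as carbon dioxide, `O=[C:3]=[O:8]`, and there O8-C3 rises to a double bond.

What remains? The chain of C6, C9, C5 and C7 stays connected and gives `[CH2:6]=[C:9](Cl)/[CH:5]=[CH:7]/c1ccccc1`. C6 is now a terminal methylene, double-bonded to C9, which still bears the chlorine. C5 and C7 share the other double bond, drawn trans, with the phenyl group on C7, and C7 is no longer a stereocentre. No bond to chlorine changes.

How high is the pass between these structures? Energies are electronic, at B3LYP-D3(BJ)/def2-SVP; the barrier is counted from the minimum at the reactant end of the path; each number in a solvent rests on single points at the gas-phase geometries and is set against the gas phase; 0.5 kcal/mol or less counts as about the same. The calculation finds a barrier of 29.6 kcal/mol in the gas phase for this step.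

With the conductor-like model, acetonitrile lowers the barrier by 4.4 kcal/mol; toluene lowers it by 2.2 kcal/mol. With SMD, acetonitrile lowers the barrier by 3.1 kcal/mol; toluene lowers it by 1.4 kcal/mol. For acetonitrile SMD leaves the barrier 1.3 kcal/mol above the conductor-like model's, the larger of the two gaps between the models.

Charges are IAO charges. The labelled atoms are the ring atoms of the reactant, C3, C6, C9, C5, C7 and O8, and at them C6-C3 and C7-O8 break, C6-C9, C5-C7 and O8-C3 rise to double bonds, and C9-C5 drops to a single bond. The labelled atoms bear 0.20 e more charge, whatever its sign, at the transition state than at the reactant end of the path. Take 100 steps computed alike whose labelled atoms bear over 0.10 e more charge, signs aside, at the transition state: acetonitrile in the conductor-like model lowers the barrier in 73 of them, leaves it about the same in 20 and raises it in 7; this step is among the 73 with the lower barrier; in SMD acetonitrile lowers this step's barrier. This step's gas-phase barrier is better taken from ωB97M-V/def2-TZVP, which on the same geometries gives 36.9 kcal/mol.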